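`C[O:4][C@@:2]1(CC(F)(F)F)[N:3]=[N:7]1`

A methoxy group, bound through its oxygen O4, and a methylene group bearing a trifluoromethyl group sit on the reacting carbon C2 in `C[O:4][C@@:2]1(CC(F)(F)F)[N:3]=[N:7]1>>C[O:4][C:2]CC(F)(F)F.[N:3]#[N:7]`. The step drawn here, read from left to right, is a loss of dinitrogen from a diazirine to a carbene. The reactant, `C[O:4][C:2]1(CC(F)(F)F)[N:3]=[N:7]1`, contains a three-membered ring of C2, N3 and N7, with a double bond between N3 and N7 and a single bond from C2 to each nitrogen. Neither nitrogen bears a substituent outside the ring. The three fluorine atoms sit on the carbon next to the methylene group, two carbons away from C2. No atom in the drawing carries a formal charge. C2-N3 breaks and C2-N7 breaks in the same step. The two nitrogen atoms leave as one molecule, `[N:3]#[N:7]`, in which N3 and N7 are joined by a triple bond. The other product, `C[O:4][C:2]CC(F)(F)F`, has C2 bonded to two neighbours, O4 and the methylene carbon. A solvent model enters by single points alone, on the geometries optimised in the gas phase; one level serves throughout, B3LYP-D3(BJ)/def2-SVP, and the energies are electronic; each barrier stands above the reactant at its lowest located minimum. The barrier of this step is 27.2 kcal/mol in a conductor-like polarizable continuum model of acetonitrile, 27.6 kcal/mol in the SMD (solvation model based on density) continuum model of acetonitrile, and the shift is +0.4 kcal/mol. Across the 105 steps counted in this class, a median shift of +0.6 kcal/mol is found, and a span of +0.1 kcal/mol to +1.0 kcal/mol for eight of ten; this step is one of the counted; it lies within that span. Should a further step of the class come up, add 0.6 kcal/mol to the value in the conductor-like model of acetonitrile, and the result estimates that step's barrier in the SMD model of acetonitrile; the margin that goes with the estimate is 0.5 kcal/mol, the farthest that the span runs from its median; such a margin leaves each model's own error aside; with 0.5 kcal/mol of margin on 0.6 kcal/mol, eight cases of ten share the sign of the shift, while its size runs from +0.1 kcal/mol to +1.0 kcal/mol. Carried out on this step, the rule gives 27.2 kcal/mol plus 0.6 kcal/mol, that is 27.8 kcal/mol; the calculation in the SMD model of acetonitrile gives 27.6 kcal/mol, and that leaves 0.2 kcal/mol, inside the margin; with nothing added the gap would be 0.4 kcal/mol.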